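`C[C@@H:2](c1ccco1)/[CH:9]=[CH:5]\[CH:4]=[CH2:8]`

When H2 travels along the carbon chain of a furan-bearing diene from C2 to C8, how much does the barrier depend on the arrangement of groups about the new C2-C9 double bond? The reactant is `C[C@@H:2](c1ccco1)/[CH:9]=[CH:5]\[CH:4]=[CH2:8]`. C2 is a stereocentre and carries H2, a methyl group, a furan ring and C9. The furan ring has five atoms, one of them oxygen, and is joined through the carbon next to that oxygen. From C9 the chain runs through C5 and C4 to the methylene end C8, with double bonds at C9-C5 and C4-C8 and a single bond at C5-C4.

Moving H2 to C8 rewrites this whole chain. H2-C8 forms and H2-C2 breaks. C2-C9 rises to a double bond, and C5-C4 rises to a double bond. C9-C5 drops to a single bond, and C4-C8 drops to a single bond. C8 ends as a methyl group, and no stereocentre remains at C2.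

The fork lies in the new double bond. C2 carries two different groups, and C9 carries C5 and a hydrogen atom. Two products are open from the one reactant. The ZZ-alkenes path ends at `[CH3:8]/[CH:4]=[CH:5]\[CH:9]=[C:2](\C)c1ccco1`, and the EZ-alkenes path ends at `[CH3:8]/[CH:4]=[CH:5]\[CH:9]=[C:2](/C)c1ccco1`. The same bonds change on both paths, and the C5-C4 double bond has the same arrangement in both products. The paths differ in the arrangement about C2-C9 alone.

This leaves several questions open. How high is the barrier on each path? Does any gap separate the two barriers? How far has each bond to H2 come at each transition state? And what separates the two products in energy?

Turning from structures to energies, energies are given in electronic energy at ωB97M-V/def2-TZVP//B3LYP-D3(BJ)/def2-SVP in the gas phase, unless something else is named, and a barrier is counted from the reactant at its lowest located minimum. For the two transition states, the barrier in electronic energy above the reactant at its lowest located minimum at ωB97M-V/def2-TZVP//B3LYP-D3(BJ)/def2-SVP in the gas phase on the EZ-alkenes path, 37.1 kcal/mol, and that on the ZZ-alkenes path, 37.1 kcal/mol, are about the same. On the gap between the paths, the barrier in electronic energy above the reactant at its lowest located minimum at ωB97M-V/def2-TZVP//B3LYP-D3(BJ)/def2-SVP in the gas phase of the ZZ-alkenes path and that of the EZ-alkenes path lie 0.0 kcal/mol apart, which counts as about the same. For the contest between them, the ZZ-alkenes path and the EZ-alkenes path lie too close to name a winner.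

The transition states themselves come next, and progress along the bonds needs a measure: by bond order is meant the Wiberg bond order in the IAO basis, by charge the IAO charge, at B3LYP-D3(BJ)/def2-SVP. Where does each saddle point stand between reactant and product? On that question, the transition state is central in both paths. Does the travelling hydrogen belong to C2 or to C8 at the saddle point? At the ZZ-alkenes transition state, H2-C2 and H2-C8 are about equally far along, and at the EZ-alkenes transition state, H2-C2 and H2-C8 are about equally far along. Setting the two saddle points side by side, the two paths are about the same in the share of its change in bond order that H2-C8 has made, the share of its change in bond order that H2-C2 has made, the charge on H2, the charge on C2 and the charge on C8, all at the transition state.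

Now the two ends of the paths, where the products carry their different arrangements about C2-C9. For the separate molecules, the reaction energy in electronic energy between the separate, relaxed molecules of the two sides at ωB97M-V/def2-TZVP//B3LYP-D3(BJ)/def2-SVP in the gas phase on the EZ-alkenes path, -6.9 kcal/mol, is lower than that on the ZZ-alkenes path, -5.3 kcal/mol. One further comparison of the two barriers remains, and the barrier in electronic energy above the reactant at its lowest located minimum at B3LYP-D3(BJ)/def2-SVP in the gas phase on the EZ-alkenes path, 32.0 kcal/mol, and that on the ZZ-alkenes path, 32.2 kcal/mol, are about the same.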